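Two bonds have to be made in `N#CC[C:7]#[N+:3][S-:2].FC(F)(F)Oc1cccc([CH:1]=[O:8])c1>>N#CC[C:7]1=[N:3][S:2][C@@H:1](c2cccc(OC(F)(F)F)c2)[O:8]1`: C7-O8 and S2-C1. Nothing breaks outright as drawn. Of the drawn bonds, C7-N3 is triple on the left and double on the right, and O8-C1 drops to a single bond. As drawn, from left to right, this step is a 1,3-dipolar cycloaddition of a nitrile sulfide to a carbonyl group.

In the nitrile sulfide `N#CC[C:7]#[N+:3][S-:2]`, the atoms C7, N3 and S2 form a chain, with the positive formal charge on N3 and the negative one on S2. C7 also carries the methylene group that leads to the cyano group. In the aldehyde `[O:8]=[CH:1]c1cccc(OC(F)(F)F)c1`, C1 and O8 are the two ends of the carbonyl group, and C1 also carries a hydrogen and the benzene ring with its trifluoromethoxy group. Each partner thus offers two ends: C7 and S2 on one side, O8 and C1 on the other. C7 is joined to O8 and S2 to C1, so a ring closes. The product `N#CC[C:7]1=[N:3][S:2][C@@H:1](c2cccc(OC(F)(F)F)c2)[O:8]1` holds a five-membered ring. Its ring atoms, in drawn sequence, are C7, N3, S2, C1 and O8, and N3 and S2 carry no formal charge there. The cyano group and the trifluoromethoxy group stay outside the ring.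

What remains open lies beyond the drawing: the height of the climb and the place of its top. For the energies, the level is B3LYP-D3(BJ)/def2-SVP in the gas phase and the energies are given in electronic energy, unless something else is named; a barrier is counted from the complex of the two partners. For the bonds, bond orders are Wiberg bond orders in the IAO basis. The path has a single stage.

Where does the transition state lie? In the calculation, the transition state lies at 46% of the stretch of the path in which the bonds change. How far have the bond changes come there? Judged by how far the bond changes have come at the transition state, 34% on average (under 40% early, over 60% late), the transition state is early; the per cent of the stretch says where it lies on the way, which is another measure. How high is the climb from the complex? The computed path has a barrier of 11.1 kcal/mol in electronic energy above the complex of the two partners at B3LYP-D3(BJ)/def2-SVP in the gas phase. Beside it stands a barrier of 11.9 kcal/mol in electronic energy above the complex of the two partners at ωB97M-V/def2-TZVP//B3LYP-D3(BJ)/def2-SVP in the gas phase.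

What lengths and bond orders do C7-O8 and S2-C1 have at the top of the climb? On the computed path, 46% into the stretch of the path in which the bonds change, the electronic energy at B3LYP-D3(BJ)/def2-SVP in the gas phase stands at 11.1 kcal/mol above the complex of the two partners; C7-O8 is 1.92 Å long (bond order 0.34), S2-C1 is 2.61 Å long (0.34). Then, for C7-O8 and S2-C1, 73% into that stretch the energy stands at -1.2 kcal/mol; C7-O8 is 1.51 Å long (bond order 0.83), S2-C1 is 2.40 Å long (0.64).

The point at 73% of that stretch is not the path's end: its energy stands 19.9 kcal/mol above the minimum at the product end of the path. The step has a reaction energy of -21.1 kcal/mol in electronic energy between the minima at the two ends of the path at B3LYP-D3(BJ)/def2-SVP in the gas phase. B3LYP-D3(BJ)/def2-SVP puts this step's reaction energy too high: on the same geometries ωB97M-V/def2-TZVP gives -32.3 kcal/mol.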